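`[Au+:5]<-1(<-[P:2](C2CCCCC2)(C2CCCCC2)c2c(cccc2)-c2c(cccc2OC)OC)<-[C:1](C)#[C:4]1c1cc(ccc1[NH2:3])/C=C/c1ccncc1`

Our organic partner is a propynyl aniline, its ring carrying the alkyne on the carbon next to N3 and a pyridylvinyl group on the carbon para to N3, and it sits side-on on gold through C4 and C1: `[Au+:5]<-1(<-[P:2](C2CCCCC2)(C2CCCCC2)c2c(cccc2)-c2c(cccc2OC)OC)<-[C:1](C)#[C:4]1c1cc(ccc1[NH2:3])/C=C/c1ccncc1>>[Au:5](<-[P:2](c1ccccc1-c1c(cccc1OC)OC)(C1CCCCC1)C1CCCCC1)[C:4]1c2cc(/C=C/c3ccncc3)ccc2[NH2+:3][C:1]=1C`. What happens here is the attack of an ortho heteroatom on an aryl alkyne bound to gold. At the start Au5 holds a dimethoxybiphenylyl dicyclohexylphosphine. As the drawing has it, C1-N3 forms, and Au5-C1 breaks. The source of both energies and geometries is a neural network potential named OrbMol v2. The system carries one positive charge, and the counterion was left out.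

The forecaster had the structures, the type of step, the method and a remark on the start, and no number. The forecaster saw gold held side-on across C4 and C1, under an electron-rich phosphine that left the metal a moderately strong acceptor, and took C1, with its methyl to carry positive charge, as the electrophilic end. It reasoned that as N3 came in, gold would slip toward C4 and become a vinyl sigma bond, leaving C1 out of bonding reach. The tether held N3 near C1, it judged, but the approach angle was poor and the alkyne had to bend, at a cost in energy. It judged the nitrogen a weak nucleophile, its lone pair shared with the ring and further density drawn off by the styryl pyridine para to it. The forecaster reasoned that the ammonium charge on N3 had no base to relieve it, which pointed to a step about thermoneutral or mildly uphill, and so to a late saddle point. Against that, it weighed the spread of the cation's charge into the conjugated system and the nearness of the reacting atoms, which kept the barrier moderate. A late saddle point, it concluded, left the new bond well formed and gold largely sigma-bound to C4.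

Now we turn to what the calculation finds. OrbMol v2 was fitted to ωB97M-V/def2-TZVPD, and a small network taught at this level on similar steps corrected its electronic energies. Zero-point energy is left out of the electronic energies. The zero is the starting minimum, with gas-phase electronic energy, unless noted. We read off an activation barrier of 18.4 kcal/mol in electronic energy. One initial conformer lies behind the barrier. On the barrier in electronic energy the forecaster named 16.0 kcal/mol, which is 2.4 kcal/mol too low. Beside it we write 18.1 kcal/mol as the free energy of activation at 298 K and one atmosphere (low modes after Grimme). Thermal terms were taken from the potential without the correction. The end minus the start is 0.9 kcal/mol in electronic energy, too little to call one the lower. The free energy of the step at 298 K comes to 3.7 kcal/mol.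

How far along is the nitrogen? C1-N3 is 2.27 Å in the transition state and 1.53 Å after the step. On C1-N3 in the transition structure the forecaster said 1.95 Å, which is 0.32 Å too short. And how far has gold left its old partner? Au5-C1 moves from 2.30 Å through 2.87 Å at the transition state to 3.14 Å. The forecast of 2.75 Å for Au5-C1 at the transition state proved 0.12 Å too short. What holds the metal meanwhile? Before the step Au5-C4 is 2.28 Å, at the transition state 2.10 Å, after the step 2.06 Å. The angle Au5-C4-C1 reads 115° at the transition state, against 75° before the step and 134° after the step. What happens to the alkyne itself? C4-C1 is 1.23 Å before the step, 1.26 Å at the saddle and 1.33 Å after the step. And how does the phosphine sit on gold? At the saddle point the angle P2-Au5-C4 is 167°, after the step 169°.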